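As drawn, the step brings two small molecules together: `FC(F)(F)c1cccc(C[C:8]#[CH:3])c1.C[BH:5]C>>C[B:5](C)/[CH:3]=[CH:8]/Cc1cccc(C(F)(F)F)c1`. The terminal alkyne carbon C3 bears one hydrogen. Its neighbour in the triple bond, C8, bears a methylene group, and that group links it to a benzene ring with a trifluoromethyl group in the meta position. Boron B5 carries two methyl groups and the hydrogen H5. As drawn, from left to right, this step is a hydroboration of an alkyne by a free monomeric borane, boron and hydrogen adding to one side over four centres.

The two sides of the drawing show what must change: C3-B5 forms, C8-H5 forms and B5-H5 breaks. C3 and C8 are joined by a triple bond on the left and by a double bond on the right. How high is the saddle point between these two ends? And when a single saddle point is described by several kinds of energy, what number does each kind attach to it?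

A height needs a convention, and here it is this: unless the sentence names something else, read every energy as electronic energy at ωB97M-V/def2-TZVP on geometries from B3LYP-D3(BJ)/def2-SVP in the gas phase and every barrier as measured from the complex of the two partners. On that footing the calculation arrives at a 6.5 kcal/mol barrier above the complex of the two partners, in electronic energy at ωB97M-V/def2-TZVP//B3LYP-D3(BJ)/def2-SVP in the gas phase.

Zero-point energy is the vibrational energy that a molecule retains even in its lowest vibrational state. With that term included, the step has a 7.3 kcal/mol barrier above the complex of the two partners, in electronic energy with zero-point energy at ωB97M-V/def2-TZVP//B3LYP-D3(BJ)/def2-SVP in the gas phase. Enthalpy is the next kind, and the computed value is a 6.0 kcal/mol barrier above the complex of the two partners, in enthalpy at ωB97M-V/def2-TZVP//B3LYP-D3(BJ)/def2-SVP in the gas phase.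

Free energy comes after that, and the step then has a 9.5 kcal/mol barrier above the complex of the two partners, in free energy (harmonic, 1 atm) at ωB97M-V/def2-TZVP//B3LYP-D3(BJ)/def2-SVP in the gas phase. The same move can be made on the geometry level itself: going from electronic energy to free energy (harmonic, 1 atm) at B3LYP-D3(BJ)/def2-SVP in the gas phase raises the barrier, counted from the complex of the two partners, by 3.0 kcal/mol. A different treatment of the low vibrational modes leads to an 8.9 kcal/mol barrier above the complex of the two partners, in free energy (low modes after Grimme, 1 atm) at ωB97M-V/def2-TZVP//B3LYP-D3(BJ)/def2-SVP in the gas phase.

The last variation concerns the standard state, and it applies to both free energies. The step then has a 9.5 kcal/mol barrier above the complex of the two partners, in free energy (harmonic, 1 M) at ωB97M-V/def2-TZVP//B3LYP-D3(BJ)/def2-SVP in the gas phase. Its counterpart with the other treatment of the low modes is an 8.9 kcal/mol barrier above the complex of the two partners, in free energy (low modes after Grimme, 1 M) at ωB97M-V/def2-TZVP//B3LYP-D3(BJ)/def2-SVP in the gas phase.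

Where does the step lead? The path ends at `C[B:5](C)/[CH:3]=[CH:8]/Cc1cccc(C(F)(F)F)c1`, with boron on C3 and the former H5 on C8. The step has a reaction energy of -46.1 kcal/mol between the minima at the two ends of the path, in electronic energy at ωB97M-V/def2-TZVP//B3LYP-D3(BJ)/def2-SVP in the gas phase. The same path shows a reaction energy of -48.5 kcal/mol between the minima at the two ends of the path, in electronic energy at B3LYP-D3(BJ)/def2-SVP in the gas phase.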